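The groups around the reacting atoms can be read straight off the drawing: `Fc1cccc([NH2+:1][BH3-:8])c1.COC[CH:6]=[O:4]>>Fc1cccc([NH:1][BH2:8])c1.COC[CH2:6][OH:4]`. Partner A is `[BH3-:8][NH2+:1]c1cccc(F)c1`, which bears N1, B8, H1 and H8, and partner B is `COC[CH:6]=[O:4]`, which bears O4 and C6. The step drawn here, read from left to right, is a transfer of two hydrogens from an amine borane to a carbonyl group.

N1 carries a fluorinated benzene ring, the hydrogen H1 and the boron B8, and it has a formal plus charge. B8 has a formal minus charge and three hydrogens, H8 among them. In partner B, C6 is an aldehyde carbon, double-bonded to O4, with one hydrogen of its own and a methylene group next to it, and that methylene group holds a methoxy group. Two bonds have to form, H1-O4 and H8-C6, and two have to break, H1-N1 and B8-H8. So H1 goes from nitrogen to oxygen, H8 goes from boron to carbon, and C6-O4 drops to a single bond.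

That leaves several things open. Is there a stop along the way? What does the transition state look like? Which partner gives up electrons, and what does it cost to bend each partner into shape? How high is the barrier, and where does the step end?

On the stop, the path has a single stage. At the saddle point the calculation has H1-O4 at 1.39 Å and H8-C6 at 1.45 Å and H1-N1 at 1.13 Å and B8-H8 at 1.34 Å at the transition state. Where the two breaking bonds start, the structure has H1-N1 at 1.03 Å at the reactant end of the path and B8-H8 at 1.22 Å. The two forming bonds end up with H1-O4 at 0.97 Å at the product end of the path and H8-C6 at 1.11 Å.

Bond orders are Wiberg bond orders in the IAO basis and charges are IAO charges. Take H1: H1-O4 stands at 28% of its change in bond order at the transition state, and H1-N1 stands at 27% of its change in bond order. H1-O4 and H1-N1 are about equally far along at the transition state. Take H8: H8-C6 stands at 40% of its change in bond order at the transition state, and B8-H8 stands at 42% of its change in bond order. At the transition state, B8-H8 and H8-C6 are about equally far along. On average the four forming and breaking bonds stand at 34% of their change in bond order at the transition state, and this is an early transition state. Between the heavy atoms, the structure shows C6-O4 with a bond order of 1.42 at the transition state and B8-N1 with a bond order of 0.86.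

Which way does the charge go? Partner A has given up 0.21 e of charge at the transition state, and partner B has taken up 0.21 e of charge at the transition state. On the orbital side, the gap from the HOMO of partner B to the LUMO of partner A at B3LYP-D3(BJ)/def2-SVP, 5.7 eV, is smaller than the gap from the HOMO of partner A to the LUMO of partner B at B3LYP-D3(BJ)/def2-SVP, 6.4 eV.

Now the cost. Energies are given in free energy (low modes after Grimme, 1 atm) at B3LYP-D3(BJ)/def2-SVP in the gas phase and a barrier is counted from the complex of the two partners, unless something else is named. The electronic distortion energy of partner A at B3LYP-D3(BJ)/def2-SVP in the gas phase, 16.1 kcal/mol, is larger than that of partner B, 12.6 kcal/mol. Against that cost stands an electronic interaction energy of -36.1 kcal/mol between the two distorted partners at the transition state at B3LYP-D3(BJ)/def2-SVP in the gas phase.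

And the barrier itself? With the saddle point and the minima on both sides kept as optimised at B3LYP-D3(BJ)/def2-SVP, the barrier in free energy (low modes after Grimme, 1 atm) above the complex of the two partners in the gas phase comes to 8.9 kcal/mol at B3LYP-D3(BJ)/def2-SVP, 12.3 kcal/mol at M06-2X/6-31G(d), 11.6 kcal/mol at M06-2X/def2-TZVP and 12.2 kcal/mol at ωB97X-D/6-311+G(d,p). The step finishes with a -22.6 kcal/mol reaction energy between the minima at the two ends of the path, in free energy (low modes after Grimme, 1 atm) at B3LYP-D3(BJ)/def2-SVP in the gas phase.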